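Reading `Clc1ccc([C@@H:3]([CH:1]=[CH2:6])[S:2][C:9]#[N:5])cc1>>Clc1ccc(/[CH:3]=[CH:1]/[CH2:6][N:5]=[C:9]=[S:2])cc1`, the bond to make is N5-C6 and the bond to break is S2-C3. As drawn, from left to right, this step is a [3,3]-sigmatropic rearrangement of an allylic cyanate or thiocyanate to an isocyanate or isothiocyanate. The left-hand molecule is an allylic thiocyanate. Its C3 is a stereocentre as drawn, carrying a hydrogen, a para-chlorophenyl ring, the sulfur S2 and a vinyl group made up of C1 and C6. C1 has one hydrogen, and C6 is the methylene end of the vinyl group, with two hydrogens. S2 holds the cyano group, in which C9 is triple-bonded to N5, and N5 is the open end of that group. The right-hand molecule is an allylic isothiocyanate with no stereocentre. S2 is now the terminal atom, bound to C9 alone, and N5 is bound to the chain through C6. C9-S2 rises to a double bond, and N5-C9 goes from a triple bond to a double bond. C3-C1 rises to a double bond, drawn trans, and C1-C6 drops to a single bond. S2, C9, N5, C6, C1 and C3 make up a ring of six atoms at the transition state. All energies are electronic energies in the gas phase; by reaction energy is meant the difference between the reactant and the product, each at its lowest located minimum; the geometries come from B3LYP-D3(BJ)/def2-SVP and stay the same at both levels. This step's reaction energy is -17.2 kcal/mol at B3LYP-D3(BJ)/def2-SVP and -7.7 kcal/mol at ωB97M-V/def2-TZVP: a shift of +9.5 kcal/mol. Among the 378 steps counted for this class, shifts run from +2.3 kcal/mol to +8.8 kcal/mol in eight cases of ten, with a median of +5.6 kcal/mol; among those counted, this step lies over that span. Given a further step of the class, add 5.6 kcal/mol to the value at B3LYP-D3(BJ)/def2-SVP, and the result estimates its reaction energy at ωB97M-V/def2-TZVP, usually to within 3.3 kcal/mol, that span's farthest reach from its median; that margin is on the change of level alone. For this step the rule yields -17.2 kcal/mol plus 5.6 kcal/mol, that is -11.6 kcal/mol, where ωB97M-V/def2-TZVP gives -7.7 kcal/mol; 3.9 kcal/mol apart, outside the margin.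

How often such an estimate holds was counted on some computed cases of the class; for further cases it may hold less often.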